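At the reactant end of the path, every bond is still as drawn on the left: the diazo compound `CC=[N+]=[N-]` and the alkyne `CC#CCO` are two molecules, and nothing joins them. As a synthetic chemist I start with the drawing, labels and all: `C[CH:4]=[N+:2]=[N-:1].C[C:5]#[C:3]CO>>C[C@@H:4]1[N:2]=[N:1][C:3](CO)=[C:5]1C`. The step drawn here, read from left to right, is a 1,3-dipolar cycloaddition of a diazo compound to an alkyne.

Take the left side atom by atom. C4 carries a methyl group and one hydrogen and is double-bonded to N2. N2 bears the formal plus charge, and N1, at the end of the chain, bears the formal minus. In the other molecule, C5 carries a methyl group, C3 carries the hydroxymethyl group, and C5-C3 is the triple bond between them. On the right, C4, N2, N1, C3 and C5 make up one ring of five atoms, and the methyl on C4, the methyl on C5 and the hydroxymethyl on C3 all stay on their atoms. Two bonds form: C4-C5 and N1-C3. C4-N2 drops to a single bond. C5-C3 is a triple bond on the left and a double bond on the right. N2-N1 is drawn double on both sides.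

Anyone planning this step wants to know a few things from the calculation: the place of the transition state, the state of the two new bonds there, and the height of the climb. Some ground rules for the numbers come next. Unless something else is named, barriers are counted from the complex of the two partners and given in electronic energy, in the gas phase, at B3LYP-D3(BJ)/def2-SVP. By bond order is meant the Wiberg bond order in the IAO basis, by charge the IAO charge. The path has a single stage.

Where does the transition state lie? The transition state comes at 30% of the stretch of the path in which the bonds change. Take the atoms C4, C5, N1 and C3 at this place on the path: the point at 30% of the stretch of the path in which the bonds change has an electronic energy at B3LYP-D3(BJ)/def2-SVP in the gas phase of 19.1 kcal/mol above the complex of the two partners, with 2.25 Å for C4-C5 (bond order 0.30), 2.38 Å for N1-C3 (0.24). How far have the two new bonds come at the transition state? The two forming bonds have made 26% of their change in bond order at the transition state, on average: by that measure (under 40% early, over 60% late) it is early; where it lies on the way, in per cent of the stretch, is another measure. How high is the climb to that point? The calculation gives a barrier of 19.1 kcal/mol at B3LYP-D3(BJ)/def2-SVP in the gas phase, in electronic energy, above the complex of the two partners. Beside it stands a barrier of 20.3 kcal/mol at ωB97M-V/def2-TZVP//B3LYP-D3(BJ)/def2-SVP in the gas phase, in electronic energy, above the complex of the two partners.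

Then look again at C4-C5 and N1-C3: the point at 98% of the stretch of the path in which the bonds change has an electronic energy at B3LYP-D3(BJ)/def2-SVP in the gas phase of 39.8 kcal/mol below the complex of the two partners, with 1.54 Å for C4-C5 (bond order 0.98), 1.57 Å for N1-C3 (0.98). From the point at 98% of that stretch the energy has 9.5 kcal/mol yet to fall to the minimum at the product end of the path. The step as a whole comes with a -49.3 kcal/mol reaction energy at B3LYP-D3(BJ)/def2-SVP in the gas phase, in electronic energy, between the minima at the two ends of the path.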